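`CCC(=O)[N-:9][N+:6](C)=[CH2:4].COC[C:1]#[CH:5]>>CCC(=O)[N:9]1[N:6](C)[CH2:4][C:1](COC)=[CH:5]1`

`CCC(=O)[N-:9][N+:6](C)=[CH2:4].C1CC1[C:1]#[CH:5]>>CCC(=O)[N:9]1[N:6](C)[CH2:4][C:1](C2CC2)=[CH:5]1`

Taken from left to right as drawn, each of the two reactions is a 1,3-dipolar cycloaddition of an azomethine imine to an alkyne.

The methoxymethyl member and the cyclopropyl member start from the same azomethine imine: a propanoyl group on N9, which carries the negative charge, and N9 joined to N6, which carries the positive charge and a methyl group, with the methylene carbon C4 double-bonded to N6. The other molecule on the left-hand side is a terminal alkyne, C1 triple-bonded to C5, with a hydrogen on C5. On the right-hand side of each member stands one neutral molecule with a five-membered ring. Two new bonds close that ring: C4-C1 forms and N9-C5 forms. No bond is lost outright as drawn. C4-N6 drops to a single bond, and C1-C5 goes from triple to double. The formal charges on N9 and N6 are gone. One group is changed: a methoxymethyl group in the methoxymethyl member, a cyclopropyl group in the cyclopropyl member. It sits directly on C1, an atom whose bonds change, on both sides: on the left-hand side on the alkyne carbon, on the right-hand side on the ring carbon bonded to C4 and double-bonded to C5.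

A difference of 1.0 kcal/mol or less is too close to call; above that, the lower reaction energy is the more negative or less positive one; the four reaction energies are computed at B3LYP-D3(BJ)/def2-SVP for the gas phase; one definition serves both members: right-hand side less left-hand side, taken between the separate, relaxed molecules of the two sides; the same structures, optimised at B3LYP-D3(BJ)/def2-SVP, are used for both kinds of energy, and the harmonic frequencies come from that level; free energy is meant at 298.15 K, with each molecule as an ideal gas at 1 atm; a product that is one molecule has less free motion than the two reactants had, and only the free energy counts that loss of entropy. The reaction energies in electronic energy are -66.6 kcal/mol (the methoxymethyl member) and -64.0 kcal/mol (the cyclopropyl member): a difference of 2.6 kcal/mol, and the methoxymethyl member lies lower. The methoxymethyl member has a reaction energy of -48.8 kcal/mol in free energy, the cyclopropyl member one of -45.4 kcal/mol: the methoxymethyl member is lower in reaction energy by 3.4 kcal/mol. The difference, the cyclopropyl member's reaction energy less the methoxymethyl member's, is itself a reaction energy: that of a formal exchange, the cyclopropyl member's reaction run forwards and the methoxymethyl member's run backwards. Between electronic energy and free energy the shifts in reaction energy are +17.8 kcal/mol for the methoxymethyl member, +18.6 kcal/mol for the cyclopropyl member; the difference was +2.6 kcal/mol and becomes +3.4 kcal/mol: a change of 0.8 kcal/mol. From 257 reactions of this class 263 pairs were formed and counted: a pair's difference changes by a median of 0.5 kcal/mol, against 18.0 kcal/mol for a reaction energy alone, both as sizes; in eight pairs out of ten the change is 1.0 kcal/mol or less; of 197 pairs with a lower member in electronic energy, that member is still the lower in free energy in 194, the other one in none, and the call is too close in 3; this pair was itself counted for the class. In the case of one more pair from this class, the difference in free energy can be put equal to the one in electronic energy, a rule that is off by 1.0 kcal/mol or less eight times out of ten; of the 197 ranked pairs the ranking survives in 194; a difference changes by 0.5 kcal/mol in the median, a reaction energy on its own shifts by 18.0 kcal/mol: at least twice as much; whether the harmonic treatment is right in itself, these counts do not say. Carried over unchanged, this pair's difference would be off by 0.8 kcal/mol, within the 1.0 kcal/mol allowed; in electronic energy as in free energy, the lower reaction energy belongs to the methoxymethyl member.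

How often such an estimate holds was counted on some computed cases of the class; for further cases it may hold less often.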